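`COC(=O)C[C:7]#[N+:9][S-:3].FC(F)(F)[N:6]=[CH2:5]`

I start with what stays the same. Both reactions use the same partner, `[CH2:5]=[N:6]C(F)(F)F`, a carbon-nitrogen double bond with a trifluoromethyl group on N6. Both use the same reacting chain, C7, N9 and S3, with a formal positive charge on N9 and a formal negative charge on S3. I write one of the two reactions out: `COC(=O)C[C:7]#[N+:9][S-:3].FC(F)(F)[N:6]=[CH2:5]>>COC(=O)C[C:7]1=[N:9][S:3][CH2:5][N:6]1C(F)(F)F`. Two bonds form, C7-N6 and S3-C5. N6-C5 drops to a single bond, and C7-N9 drops from a triple to a double bond. The product is a five-membered ring, and the ring is the same in both reactions.

Now the one change. It is the group on C7. One member carries (methoxycarbonyl)methyl, `COC(=O)C[C:7]#[N+:9][S-:3]`. The other carries 1,3-dioxolan-2-yl, `[S-:3][N+:9]#[C:7]C1OCCO1`. The group sits directly on C7, and C7 gains a bond in this step. S3, the other end of the chain, lies two bonds away from C7, through N9. The partner stays untouched.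

What do I have to find out? How high is each barrier? Does the swap reach C7-N6, the bond at the carbon that carries the group? Does it reach S3-C5, at the other end of the chain? How evenly do the two new bonds grow? Where does each step end?

The barrier comes next. Energies are given in electronic energy at ωB97M-V/def2-TZVP//B3LYP-D3(BJ)/def2-SVP in the gas phase and a barrier is counted from the separated molecules, unless something else is named. In the calculation, from the 1,3-dioxolan-2-yl member to the (methoxycarbonyl)methyl member the barrier in electronic energy above the separated molecules at ωB97M-V/def2-TZVP//B3LYP-D3(BJ)/def2-SVP in the gas phase goes down by 1.6 kcal/mol, from 0.5 kcal/mol to -1.1 kcal/mol.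

Now I look at each transition state, one bond at a time. The bond orders are of Wiberg's kind, in the IAO basis, at B3LYP-D3(BJ)/def2-SVP. I begin with C7-N6, the bond at the carbon that carries the group. The two members are about the same in the mean share of their change in bond order that the two forming bonds have made and the share of its change in bond order that C7-N6 has made, all at the transition state. As for the place on the path, the transition state is early in both members.

Then S3-C5, at the other end of the chain. The share of its change in bond order that S3-C5 has made at the transition state of the 1,3-dioxolan-2-yl member, 30%, is smaller than that at the transition state of the (methoxycarbonyl)methyl member, 36%.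

How evenly do the two bonds change? The synchronicity at the transition state of the 1,3-dioxolan-2-yl member, 0.88, is larger than that at the transition state of the (methoxycarbonyl)methyl member, 0.81.

Where does each step end? Computed, the reaction energy in electronic energy between the separate, relaxed molecules of the two sides at ωB97M-V/def2-TZVP//B3LYP-D3(BJ)/def2-SVP in the gas phase for the 1,3-dioxolan-2-yl member, -49.6 kcal/mol, and that for the (methoxycarbonyl)methyl member, -49.7 kcal/mol, are about the same.

I take one more look at the two barriers, this time with the method that produced the geometries. The barrier in electronic energy above the separated molecules at B3LYP-D3(BJ)/def2-SVP in the gas phase for the (methoxycarbonyl)methyl member, -5.3 kcal/mol, is lower than that for the 1,3-dioxolan-2-yl member, -3.6 kcal/mol.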